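I start with the frontier orbitals of the two molecules in `O=[C:2]=[C:3](Cl)Cl.CC[C:6]#[C:5]OC(F)(F)F>>CC[C:6]1=[C:5](OC(F)(F)F)[C:2](=O)[C:3]1(Cl)Cl`, and the orbitals need names to hang on: partner A is `O=[C:2]=[C:3](Cl)Cl`, which bears C2 and C3, and partner B is `CC[C:6]#[C:5]OC(F)(F)F`, which bears C5 and C6. Partner A has the HOMO of partner A at -6.5 eV at B3LYP-D3(BJ)/def2-SVP and the LUMO of partner A at -2.6 eV at B3LYP-D3(BJ)/def2-SVP. Partner B has the HOMO of partner B at -7.1 eV at B3LYP-D3(BJ)/def2-SVP and the LUMO of partner B at 1.0 eV at B3LYP-D3(BJ)/def2-SVP. Which HOMO sits closer to the other molecule's LUMO? Setting the two pairings side by side, the gap from the HOMO of partner A to the LUMO of partner B at B3LYP-D3(BJ)/def2-SVP, 7.5 eV, is larger than the gap from the HOMO of partner B to the LUMO of partner A at B3LYP-D3(BJ)/def2-SVP, 4.6 eV.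

The step drawn here, read from left to right, is a [2+2] cycloaddition of a ketene with an alkyne to a cyclobutenone.

Now the drawing. C2 is the carbonyl carbon of partner A, and C3 beside it carries both chlorines. In partner B, C5 carries the oxygen of the trifluoromethoxy group and C6 carries the ethyl group. Two bonds have to form, C2-C5 and C3-C6. The C3-C2 double bond drops to a single bond, and the C5-C6 triple bond ends up as a double bond. The product holds a four-membered ring.

By bond order is meant the Wiberg bond order in the IAO basis, by charge the IAO charge, at B3LYP-D3(BJ)/def2-SVP. Do the two new bonds grow at one pace, or does one of them run ahead? Where on the path does the saddle point lie? Which partner gives electrons?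

The optimised structure has C3-C6 at 2.92 Å and C2-C5 at 1.89 Å at the transition state. In bond order it shows a C3-C6 bond order of 0.07 and a C2-C5 bond order of 0.39. So for the pair of new bonds, at the transition state, C3-C6 is less advanced than C2-C5. Put as progress, C3-C6 stands at 7% of its change in bond order at the transition state, and C2-C5 stands at 38% of its change in bond order. The motion across the saddle point tells a matching story: the structure has a single imaginary frequency of 366i cm-1, and of the stretching of the two forming bonds in the imaginary mode, C2-C5 makes up 99%. The bonds already present in the starting molecules stand at a C3-C2 bond order of 1.49 at the transition state and a C5-C6 bond order of 2.29. As for the place on the path, the saddle point is early. On the charges, partner B has given up 0.24 e of charge at the transition state, and partner A has taken up 0.24 e of charge at the transition state.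

Then come the energies. Energies are given in electronic energy at ωB97M-V/def2-TZVP//B3LYP-D3(BJ)/def2-SVP in the gas phase and a barrier is counted from the complex of the two partners, unless something else is named. What does it cost to bend each molecule into shape? Here the electronic distortion energy of partner B at B3LYP-D3(BJ)/def2-SVP in the gas phase, 5.4 kcal/mol, is smaller than that of partner A, 19.3 kcal/mol. How high is the step? The calculation gives an 18.2 kcal/mol barrier at ωB97M-V/def2-TZVP//B3LYP-D3(BJ)/def2-SVP in the gas phase, in electronic energy, above the complex of the two partners. Where does the step end? The path closes with a -63.5 kcal/mol reaction energy at ωB97M-V/def2-TZVP//B3LYP-D3(BJ)/def2-SVP in the gas phase, in electronic energy, between the minima at the two ends of the path.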